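Which groups sit on or next to the reacting atoms in `F[C:1][F:7].COC(=O)OC(C)(C)[C:8]#[CH:2]>>COC(=O)OC(C)(C)[C:8]1=[CH:2][C@@:1]1(F)[F:7]`? C1 is a carbon with two fluorine atoms, F7 one of them, and no other substituent. C2 is the terminal alkyne carbon and carries one hydrogen. C8 is the internal alkyne carbon, and its one substituent is a carbon that bears two methyl groups and the oxygen of a methyl carbonate group.

The step drawn here, read from left to right, is an addition of a singlet carbene to an alkyne (a cyclopropene forms).

Which bonds change between the labelled atoms? Two bonds form, C1-C2 and C1-C8, each from the carbene carbon to one end of the alkyne. C2-C8 is a triple bond in the alkyne and a double bond in the product.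

What ring does the product contain? C1, C2 and C8 make up a three-membered ring as drawn. C1 has four single bonds there, two to ring carbons and two to fluorine atoms.

Each barrier stands above the separated molecules; nothing was optimised in a solvent model: the gas-phase geometries are kept, and the energy in such a model is computed on them as they are; the barriers told here are electronic energies, all at B3LYP-D3(BJ)/def2-SVP. This step's barrier stands at 3.6 kcal/mol in the gas phase and at 5.0 kcal/mol in a conductor-like polarizable continuum model of acetonitrile, and the shift is +1.4 kcal/mol. Across the 101 steps counted in this class, the median shift of the barrier is +1.3 kcal/mol; eight of ten lie between +0.9 kcal/mol and +1.7 kcal/mol; this step belongs to those counted and lies within that span. For a further step that belongs to this class, to get the barrier in the conductor-like model of acetonitrile, add 1.3 kcal/mol to the one in the gas phase; the margin on that is 0.4 kcal/mol (so far does the span reach from its median); the margin tells how well the one medium's barrier can stand in for the other's, nothing on the continuum model's accuracy. Carried out on this step, the rule gives 3.6 kcal/mol plus 1.3 kcal/mol, that is 4.9 kcal/mol; the calculation in the conductor-like model of acetonitrile gives 5.0 kcal/mol; the two lie 0.1 kcal/mol apart, inside the margin; the barrier in the gas phase, left as it is, lies 1.4 kcal/mol from the value computed in the conductor-like model of acetonitrile. B3LYP-D3(BJ)/def2-SVP puts this step's gas-phase barrier too low: on the same geometries ωB97M-V/def2-TZVP gives 11.3 kcal/mol.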